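Take this step with me: `C=[C:1]([C:3](C)=O)[C:2](O)=[C:9](C)C>>C=[C:1]=[C:2](O)[C:9](C)(C)[C:3](C)=O`. Which bonds have to be made and broken? C3-C9 forms and C3-C1 breaks. The steps of its class are taken from two public data sets and computed anew: those in which the same pattern of bonds between the same elements forms, breaks and changes in order.

What is the reactant? You are looking at an open chain with two carbon-carbon double bonds in conjugation, a diene: one double bond joins the methylene end to C1, and the other joins C2 to C9. C1 is the branch point. It bears the methylene group, the acetyl group through C3, and C2. And C3? It is the ketone carbon, with a methyl group and the carbonyl oxygen on it, and C1 as its third partner. C2 carries a hydroxyl group, which makes the C2 and C9 end of the diene an enol. C9 bears two methyl groups and no hydrogen.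

What happens to these atoms? C1 and C9 are both bonded to C2, and the acetyl group leaves C1 and lands on C9, at the far end of that three-carbon chain. At the saddle point the reacting atoms C1, C2, C3 and C9 form a ring of four atoms. C2-C1 rises to a double bond, and C2-C9 drops to a single bond. No hydrogen changes place, and the hydroxyl group stays on C2.

What is new in the product? It is an allene: the methylene end, C1 and C2 now stand in a row joined by two adjacent double bonds. C9 now bears four carbons: its two methyl groups, C2 and the acetyl group.

Both barriers are electronic energies in the gas phase, counted from the minimum at the reactant end of the path, on geometries from B3LYP-D3(BJ)/def2-SVP. This step's barrier is 69.3 kcal/mol at M06-2X/def2-TZVP and 69.9 kcal/mol at ωB97M-V/def2-TZVP: it moves by +0.6 kcal/mol. For that change the class's median is +0.4 kcal/mol over 808 steps computed alike; eight of ten lie between -1.1 kcal/mol and +2.2 kcal/mol; this step lies inside that span. Between M06-2X/def2-TZVP and ωB97M-V/def2-TZVP the class's median move is small, +0.4 kcal/mol: on a next step of this class computed alike it is the allowance that counts: 1.8 kcal/mol around the barrier at M06-2X/def2-TZVP with the median added, as in eight of ten or more of these steps. This step's own sum, 69.7 kcal/mol, misses its barrier at ωB97M-V/def2-TZVP by 0.2 kcal/mol: within the allowance; without the median added the miss is 0.6 kcal/mol; this step is one of the 808 steps counted.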